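In `CO[C:6]([O:7][C@@H:4](C(=O)C(F)(F)F)[CH:9]=[CH2:8])=[CH2:5]` the oxygen O7 links two unsaturated parts. On one side stands C6, which carries a methoxy group and a double bond to the methylene carbon C5. On the other side stands C4, which carries a trifluoroacetyl group and the vinyl group made of C9 and C8. To reach `CO[C:6](=[O:7])[CH2:5][CH2:8]/[CH:9]=[CH:4]/C(=O)C(F)(F)F`, C5-C8 forms and O7-C4 breaks. C6-O7 rises to a double bond, that of an ester carbonyl, and C4-C9 rises to a double bond next to the ketone. C5-C6 drops to a single bond, and C9-C8 drops to a single bond. At the transition state the reacting atoms form a ring of six atoms in a chair shape.

The forecaster reasoned that the methoxy group on C6 would act as a donor and ease the closing of the new carbon-carbon bond. It thought that the trifluoroacetyl group on C4 would cost something as an acceptor, but that the developing double bond should begin to conjugate with the ketone. The unsubstituted end C8 was expected to be easy to reach. Weighing these, the forecaster expected a barrier somewhat below that of the unsubstituted parent system. For the reaction energy the forecaster argued that the trade of bonds should be favourable, that the ester carbonyl should be especially stable, and that the product alkene would profit from conjugation with the ketone.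

A convention comes before any energy: unless something else is named, an energy here is an electronic energy at ωB97M-V/def2-TZVP on geometries from B3LYP-D3(BJ)/def2-SVP in the gas phase, and a barrier is counted from the reactant at its lowest located minimum. The saddle point lies at a 22.9 kcal/mol barrier in electronic energy above the reactant at its lowest located minimum at ωB97M-V/def2-TZVP//B3LYP-D3(BJ)/def2-SVP in the gas phase. The blind forecast of 25.0 kcal/mol for the barrier in electronic energy above the reactant at its lowest located minimum at ωB97M-V/def2-TZVP//B3LYP-D3(BJ)/def2-SVP in the gas phase came out 2.1 kcal/mol too high. Across the whole step the calculation finds a -42.3 kcal/mol reaction energy in electronic energy between the separate, relaxed molecules of the two sides at ωB97M-V/def2-TZVP//B3LYP-D3(BJ)/def2-SVP in the gas phase. As for this energy of reaction, the blind forecast of -27.0 kcal/mol for the reaction energy in electronic energy between the separate, relaxed molecules of the two sides at ωB97M-V/def2-TZVP//B3LYP-D3(BJ)/def2-SVP in the gas phase came out 15.3 kcal/mol too high.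

The same saddle point can be quoted in other kinds of energy. Zero-point energy is the vibrational energy that a molecule keeps even in its lowest vibrational state. Going from electronic energy to electronic energy with zero-point energy at B3LYP-D3(BJ)/def2-SVP in the gas phase lowers the barrier, counted from the reactant at its lowest located minimum, by 1.1 kcal/mol. Next, going from electronic energy to enthalpy at B3LYP-D3(BJ)/def2-SVP in the gas phase lowers the barrier, counted from the reactant at its lowest located minimum, by 1.3 kcal/mol. With the harmonic thermal terms the result is a 22.5 kcal/mol barrier in free energy (harmonic, 1 atm) above the reactant at its lowest located minimum at ωB97M-V/def2-TZVP//B3LYP-D3(BJ)/def2-SVP in the gas phase. Treating the low modes after Grimme leads to a 22.0 kcal/mol barrier in free energy (low modes after Grimme, 1 atm) above the reactant at its lowest located minimum at ωB97M-V/def2-TZVP//B3LYP-D3(BJ)/def2-SVP in the gas phase. At the other standard state the harmonic value is a 22.5 kcal/mol barrier in free energy (harmonic, 1 M) above the reactant at its lowest located minimum at ωB97M-V/def2-TZVP//B3LYP-D3(BJ)/def2-SVP in the gas phase. The starting point of the count is a further choice, and the path itself offers one with an 18.0 kcal/mol barrier in electronic energy above the minimum at the reactant end of the path at ωB97M-V/def2-TZVP//B3LYP-D3(BJ)/def2-SVP in the gas phase.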